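Look at the left side of this drawing with me, and ask what sits on each reacting atom: `CO[CH:7]=[C:4]=O.COC(C)=[C:8]=[O:6]>>CO/C(C)=[C:8]1/[C@H:7](OC)[C:4](=O)[O:6]1`. The step drawn here, read from left to right, is a [2+2] cycloaddition of two ketenes to a 4-alkylidene beta-lactone (the diketene type). What do you find on C7? A methoxy group and one hydrogen. This atom is the end carbon of the left-hand ketene, and C4 is that ketene's central carbon. And in the other ketene? There C8 is the central carbon, and O6 is the oxygen doubly bonded to it. The end carbon next to C8 carries a methoxy group and a methyl group, and no hydrogen.

Now turn to the right side. You have one molecule there, and it contains a four-membered ring. Which atoms make up that ring? C8, C7, C4 and O6. Which bonds are new? C7-C8 forms, joining the two ketenes, and C4-O6 forms as well. What has gone from the left side? C7-C4 drops to a single bond, and C8-O6 drops to a single bond. What do the new positions look like? C4 is the carbonyl carbon of the lactone. C7 is a stereocentre, drawn with one configuration, and the double bond outside the ring at C8 is drawn with one geometry.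

In this class two molecules become one; everything here is at B3LYP-D3(BJ)/def2-SVP in the gas phase, the geometries and harmonic frequencies too; both reaction energies are differences between the separate, relaxed molecules of the two sides, product side less reactant side. This step's reaction energy is -51.0 kcal/mol in electronic energy and -46.3 kcal/mol with zero-point energy: a correction of +4.7 kcal/mol. The correction is a change in zero-point energy, the energy that every vibration keeps even at absolute zero: two molecules end as one, so free motion has turned into further vibrations, and the product side holds more zero-point energy. Over all 22,029 computed steps in which two molecules become one, whatever their class, none larger than 28 non-hydrogen atoms, the corrections centre on a median of +4.5 kcal/mol, with four in five between +3.4 kcal/mol and +5.6 kcal/mol; for a step whose class is not counted, that gives: electronic reaction energy plus 4.5 kcal/mol, margin 1.1 kcal/mol. That margin comes from the classes counted, most of them cycloadditions, and holds less often outside them. In this one class 134 steps are counted: median correction +4.1 kcal/mol, four fifths of them between +3.8 kcal/mol and +4.7 kcal/mol; this step lies at the upper end of that range. For a further step of the class: add 4.1 kcal/mol to its electronic reaction energy to obtain the one with zero-point energy; margin 0.6 kcal/mol, that range's farthest reach from its median; neither margin says how accurate a reaction energy is at this level: each measures the spread of the correction. This step by the coarser rule: -46.5 kcal/mol, against -46.3 kcal/mol from the calculation, a gap of 0.2 kcal/mol, inside that rule's margin of 1.1 kcal/mol. Worked with the class's median, -51.0 kcal/mol plus 4.1 kcal/mol comes to -46.9 kcal/mol, 0.6 kcal/mol from the computed -46.3 kcal/mol, inside the class's margin of 0.6 kcal/mol; of the two the rule by the count of molecules lands nearer.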